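How high is the barrier to turning the chlorinated benzene ring about its bond to the triazole? The answer starts from the drawing.

`Cc1n[c:3](C2CCN(C(=O)[C@@H]3C[C@@](C)(N(C)C)C[C@H]3c3ccc(F)cc3F)C[CH2:1]2)[n:9](-[c:5]2[c:7]([Cl:6])ccc(Cl)[cH:8]2)[n:4]1`

The moving part is N9-C5, which joins a triazole nitrogen to a carbon of a benzene ring that carries chlorine on its edge and further round. A methyl group sits on the triazole carbon beside N4. C3 holds a piperidine through the ring carbon opposite its nitrogen, and that nitrogen leads through an amide to a cyclopentane ring bearing a dimethylamino group and a difluorophenyl ring. What happens here is a turn about the single bond between two aromatic rings, through the point where they lie in one plane. Of the four atoms beside the axis, C3 bears a branched alkyl carbon, N4 is bare, C7 bears a chlorine and C8 bears a hydrogen. In the flat form C3 lines up with C8, and N4 with C7.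

Before any calculation, the forecaster reasoned that the substituent on C3 and the chlorine Cl6 both push the rings toward a right angle at the start. Some conjugation and a weak attraction around H8 seemed likely to hold them a little short of it. The forecaster took the named passage to be the milder of the possible routes, with the large groups kept apart. A real price still remained on each side, with piperidine hydrogens and ring carbons pressing on H8, and the electron cloud of Cl6 repelling the lone pair on N4. Both contacts looked open to relief by widening the angles at N9 and C5, bending the substituents outward and turning the piperidine. Regained conjugation in the flat form promised a little energy back, and on these grounds the forecaster settled on a moderate barrier.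

The medium is the gas phase, the energy electronic, the zero the starting minimum. The numbers come from OrbMol v2, a neural network potential that learned from ωB97M-V/def2-TZVPD calculations; only one starting conformer was followed. The calculation finds a climb of 15.8 kcal/mol to the saddle point and a barrier of 14.0 kcal/mol for the way back. The step ends 1.8 kcal/mol above where it began. The twist about N9-C5 is about 85° in the starting form, 1° at the top of the barrier and about 85° in the final form. The dihedral angle C3-N9-C5-C7 measures 180° at the top of the barrier. Along the edge carrying C3 and C8, the nearest approach on that side is H1···H8 at 1.85 Å. Across from it, between the ring atoms N4 and C7, the nearest approach on that side is N4···Cl6 at 2.84 Å. N9-C5 goes from 1.42 Å in the starting form to 1.43 Å at the top of the barrier and to 1.42 Å in the final form. The angle N4-N9-C5 is 120° in the starting form, 119° at the top of the barrier and 120° in the final form. Only this passage was computed, not the one that brings C3 past C7.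

The verdicts on the forecast remain. The forecast of 7.5 kcal/mol for the barrier was 8.3 kcal/mol too low. The forecast of 70° for the twist at the start was about 15° too narrow.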